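`C[N:9]=[N+:1]=[N-:5].CC(C)O[CH:6]=[C:2](C)C>>CC(C)O[C@@H:6]1[N:5]=[N:1][N:9](C)[C:2]1(C)C`

`C[N:9]=[N+:1]=[N-:5].C[C:2](C)=[CH:6]C1OCCO1>>C[N:9]1[N:1]=[N:5][C@H:6](C2OCCO2)[C:2]1(C)C`

One class holds both reactions shown: taken from left to right as drawn, either one is a 1,3-dipolar cycloaddition of an azide to an alkene.

The isopropoxy member and the 1,3-dioxolan-2-yl member share one azide on the left-hand side, in which N9 carries the methyl group, N1 stands in the middle of the chain and N5 ends it. The other molecule on that side is in each case an alkene with the double bond C2-C6, where C2 bears two methyl groups and C6 bears one hydrogen and one other substituent. The right-hand side of each reaction is a single molecule with a five-membered ring of N9, N1, N5, C6 and C2. In both reactions the right-hand side has two bonds that the left-hand side lacks: N9-C2 and N5-C6 are new. C2-C6 drops to a single bond, and N9-N1 drops to a single bond; the formal charges on N1 and N5 are gone. The one changed group is the substituent on C6, an atom whose bonds change, and it stands there on both sides. In the isopropoxy member an oxygen joins C6 to an isopropyl group. In the 1,3-dioxolan-2-yl member C6 is bonded to a carbon of a separate five-membered ring, and that carbon carries both ring oxygens.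

Either member's reaction energy is a difference between the separate, relaxed molecules of the two sides: right-hand side less left-hand side; what is compared throughout is the electronic reaction energy in the gas phase; lower means more negative or less positive, and a lower member is named only where the two differ by more than 1.0 kcal/mol; the structures of reactants and products were optimised once, at B3LYP-D3(BJ)/def2-SVP, and both levels use them. The isopropoxy member has a reaction energy of -28.3 kcal/mol at M06-2X/def2-TZVP, the 1,3-dioxolan-2-yl member one of -31.0 kcal/mol; the 1,3-dioxolan-2-yl member's reaction energy is the lower of the two, by 2.7 kcal/mol. At ωB97M-V/def2-TZVP the reaction energy of the isopropoxy member is -32.2 kcal/mol and that of the 1,3-dioxolan-2-yl member -34.4 kcal/mol: the 1,3-dioxolan-2-yl member is lower in reaction energy by 2.2 kcal/mol. The 1,3-dioxolan-2-yl member's reaction energy less the isopropoxy member's equals the energy of an exchange on paper, in which the 1,3-dioxolan-2-yl member's reaction runs forwards and the isopropoxy member's backwards. The step from M06-2X/def2-TZVP to ωB97M-V/def2-TZVP changes the reaction energy of the isopropoxy member by -3.9 kcal/mol and that of the 1,3-dioxolan-2-yl member by -3.4 kcal/mol; with its sign, the difference is -2.7 kcal/mol before and -2.2 kcal/mol after the change, 0.5 kcal/mol apart. From 758 reactions of this class 837 pairs were formed and counted: by size, reaction energies shift by 3.3 kcal/mol in the median and differences change by 0.2 kcal/mol; eight in ten differences change by no more than 0.4 kcal/mol; 538 pairs can be ranked at M06-2X/def2-TZVP, and at ωB97M-V/def2-TZVP the ranking is unchanged in 514, reversed in none and lost, as too close, in 24; this pair is one of the pairs counted for the class. In the case of one more pair from this class, the difference at M06-2X/def2-TZVP is kept as the estimate at ωB97M-V/def2-TZVP, with 0.4 kcal/mol either way covering eight cases out of ten; in 514 of the 538 ranked pairs the lower member stays the same; one reaction energy alone shifts by 3.3 kcal/mol in the median, at least double the 0.2 kcal/mol of a difference; agreement between the two settings is counted; the accuracy of either level is a separate matter. For this pair the rule is off by 0.5 kcal/mol, a miss outside the 0.4 kcal/mol that covers eight pairs in ten; and the 1,3-dioxolan-2-yl member keeps the lower reaction energy from M06-2X/def2-TZVP to ωB97M-V/def2-TZVP.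

How often such an estimate holds was counted on some computed cases of the class; for further cases it may hold less often.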